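The reaction as drawn is `C[Si](C)(C)C[C:8]#[CH:5].C1CO[BH:2]O1>>C[Si](C)(C)C/[CH:8]=[CH:5]/[B:2]1OCCO1`. In the alkyne, C5 is the terminal carbon and carries one hydrogen. C8, its neighbour across the triple bond, carries a methylene group, and that methylene is joined to a silicon with three methyl groups. In the other molecule, B2 is bonded to two oxygens of a five-membered ring and carries H2.

What must change can be read from the two sides of the arrow. C5-B2 is a new bond, C8-H2 is a new bond, and B2-H2 breaks. C5-C8 is drawn triple on the left and double on the right. The step drawn here, read from left to right, is a hydroboration of an alkyne by a free monomeric borane, boron and hydrogen adding to one side over four centres.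

How high is the saddle point of this step, and from where is its height counted? An energy needs a convention. The setting, unless another is named: electronic energy, ωB97M-V/def2-TZVP//B3LYP-D3(BJ)/def2-SVP, the gas phase, with a barrier measured from the separated molecules. In that setting the calculation finds a 31.5 kcal/mol barrier in electronic energy above the separated molecules at ωB97M-V/def2-TZVP//B3LYP-D3(BJ)/def2-SVP in the gas phase.

Separated molecules are one starting point. The two partners can also meet in a complex, and the path starts from that minimum. The same saddle point then stands at a 34.8 kcal/mol barrier in electronic energy above the complex of the two partners at ωB97M-V/def2-TZVP//B3LYP-D3(BJ)/def2-SVP in the gas phase. How far apart do the two zeros lie at the level of the geometries? Counted from the complex of the two partners the barrier in electronic energy at B3LYP-D3(BJ)/def2-SVP in the gas phase is 5.6 kcal/mol higher than counted from the separated molecules. The depth of the complex is no sharp number here: in a double-zeta basis close partners borrow each other's basis functions, and that lowers both the complex and the transition state by a few kcal/mol against the separated molecules.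

What becomes of the barrier when the structures stay as they are and only the energy method changes? With the saddle point and the minima on both sides kept as optimised at B3LYP-D3(BJ)/def2-SVP, the barrier in electronic energy above the separated molecules in the gas phase comes to 28.7 kcal/mol at B3LYP-D3(BJ)/def2-SVP, 34.3 kcal/mol at B3LYP-D3(BJ)/def2-TZVP, 32.1 kcal/mol at M06-2X/6-311+G(d,p), 27.2 kcal/mol at PBE0-D3(BJ)/def2-TZVP and 31.5 kcal/mol at ωB97M-V/def2-TZVP. Each of these can be held against the level of the geometries. For the first, set against B3LYP-D3(BJ)/def2-SVP, B3LYP-D3(BJ)/def2-TZVP//B3LYP-D3(BJ)/def2-SVP raises the barrier, counted from the separated molecules, by 5.6 kcal/mol; both barriers are in electronic energy in the gas phase. Then, set against B3LYP-D3(BJ)/def2-SVP, M06-2X/6-311+G(d,p)//B3LYP-D3(BJ)/def2-SVP raises the barrier, counted from the separated molecules, by 3.4 kcal/mol; both barriers are in electronic energy in the gas phase. And set against B3LYP-D3(BJ)/def2-SVP, PBE0-D3(BJ)/def2-TZVP//B3LYP-D3(BJ)/def2-SVP lowers the barrier, counted from the separated molecules, by 1.5 kcal/mol; both barriers are in electronic energy in the gas phase.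

Where does the step lead? It ends at `C[Si](C)(C)C/[CH:8]=[CH:5]/[B:2]1OCCO1`, with boron on C5 and the former H2 on C8. The step carries a -46.4 kcal/mol reaction energy in electronic energy between the minima at the two ends of the path at B3LYP-D3(BJ)/def2-SVP in the gas phase. It also carries a -45.0 kcal/mol reaction energy in electronic energy between the minima at the two ends of the path at ωB97M-V/def2-TZVP//B3LYP-D3(BJ)/def2-SVP in the gas phase.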